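Read from `[H]/N=[C:2](/[C:8](C)=[N:3]\C)[NH:7]N>>C[N:3]([C:8](C)=[C:2]=N)[NH:7]N`, one bond has to be made and one has to be broken: N7-N3 forms and N7-C2 breaks. What changes in this step is this: a nitrogen-nitrogen bond forms, a carbon-nitrogen bond breaks, a carbon-carbon single bond becomes a double bond and a carbon-nitrogen double bond becomes a single bond; the class of this step holds steps that start from one molecule, taken from a public data set and computed anew, that share one pattern of such changes with it. The sorting looks at the changing bonds and at which of them share an atom, at nothing beyond in the molecule; the members hold up to 9 non-hydrogen atoms. The reactant is an open chain with no ring in it. C2 carries a double bond to an imine nitrogen bearing one hydrogen, a single bond to N7 and a single bond to C8. N7 bears one hydrogen and a terminal amino group. C8 bears a methyl group and a double bond to N3, and N3 carries a methyl group of its own. In the reactant, N7 and N3 are linked through C2 and C8 alone. C2-C8 rises to a double bond and C8-N3 drops to a single bond. At the saddle point the reacting atoms N7, C2, C8 and N3 form a ring of four atoms. New in the product is a chain of three nitrogens, with N3 joined to N7 and N7 joined to the amino group, and a ketenimine unit, in which C2 bears two double bonds, one to C8 and one to the imine nitrogen. C8 now bears its methyl group, the double bond to C2 and a single bond to N3, and N3 bears its methyl group, C8 and N7. In this class one molecule passes through the saddle point; level, geometries and harmonic frequencies: B3LYP-D3(BJ)/def2-SVP; an ideal gas, 298.15 K, 1 atm; barriers count from the minimum at the reactant end of the path. The Gibbs free energy of activation is the electronic barrier plus the changes in zero-point energy and thermal enthalpy, plus the entropy term, which is minus the temperature times the change in entropy. In electronic energy the barrier is 84.3 kcal/mol, in free energy 83.7 kcal/mol: this step's correction comes to -0.6 kcal/mol. Over 56 counted steps of the class: a median correction of -1.5 kcal/mol, -2.5 kcal/mol to -0.6 kcal/mol for four in five; this step's correction lies at the upper end of that range. To estimate a further step of this class, take 1.5 kcal/mol off its electronic barrier and expect to be within 1.0 kcal/mol, as for at least four in five counted steps. Tried on this step: 84.3 kcal/mol with 1.5 kcal/mol taken off comes to 82.8 kcal/mol; the calculation gives 83.7 kcal/mol: 0.9 kcal/mol off, inside the margin.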